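`Clc1ccc([C:7]#[N+:8][S-:9])cc1.CS[CH:3]=[CH2:6]>>CS[C@@H:3]1[S:9][N:8]=[C:7](c2ccc(Cl)cc2)[CH2:6]1`

`CC(C)(C)[C:7]#[N+:8][S-:9].CS[CH:3]=[CH2:6]>>CS[C@@H:3]1[S:9][N:8]=[C:7](C(C)(C)C)[CH2:6]1`

One class holds both reactions shown: taken from left to right as drawn, either one is a 1,3-dipolar cycloaddition of a nitrile sulfide to an alkene.

The single change between the two structures is the group on C7: the 4-chlorophenyl member carries a 4-chlorophenyl group there, and the tert-butyl member a tert-butyl group. On the left-hand side of each reaction stand two molecules. One is the nitrile sulfide, a chain of C7, N8 and S9 with a formal positive charge on N8 and a formal negative charge on S9. The other is the alkene, with the methylthio group on C3 and a methylene end at C6. On the right-hand side stands one uncharged molecule with a five-membered ring. Around that ring run C3, S9, N8, C7 and C6. The right-hand side has two bonds that the left-hand side lacks, C7-C6 and S9-C3, and no bond is gone. C6-C3 drops to a single bond, and C7-N8, drawn triple on the left, is drawn double on the right. On both sides the changed group sits directly on C7, an atom whose bonds change. In the 4-chlorophenyl group, the chlorine stands on the ring carbon opposite the one bonded to C7.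

Reactants and products keep the structures optimised at B3LYP-D3(BJ)/def2-SVP, at whichever level their energy is computed; either member's reaction energy is a difference between the separate, relaxed molecules of the two sides: right-hand side less left-hand side; lower means further towards the negative; at 1.0 kcal/mol or less apart, two reaction energies are too close to call; only the level changes; the reaction energies stay electronic and in the gas phase.

For the reaction energy at B3LYP-D3(BJ)/def2-SVP the calculation returns -47.0 kcal/mol for the 4-chlorophenyl member and -46.1 kcal/mol for the tert-butyl member; with a difference of 0.9 kcal/mol no lower member is named.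

The 4-chlorophenyl member has a reaction energy of -43.1 kcal/mol at B3LYP-D3(BJ)/def2-TZVP, the tert-butyl member one of -41.4 kcal/mol: a difference of 1.7 kcal/mol, and the 4-chlorophenyl member lies lower.

The tert-butyl member's reaction energy less the 4-chlorophenyl member's equals the energy of an exchange on paper, in which the tert-butyl member's reaction runs forwards and the 4-chlorophenyl member's backwards.

On going from B3LYP-D3(BJ)/def2-SVP to B3LYP-D3(BJ)/def2-TZVP the reaction energy of the 4-chlorophenyl member shifts by +3.9 kcal/mol, the one of the tert-butyl member by +4.7 kcal/mol: the difference goes from +0.9 kcal/mol to +1.7 kcal/mol, a change of 0.8 kcal/mol.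

For this class the count runs over 1,143 pairs, which draw on 638 reactions: one reaction energy shifts by 3.6 kcal/mol and a pair's difference by 0.5 kcal/mol (median sizes); in eight pairs out of ten the difference changes by 1.1 kcal/mol at most; ranking is possible at B3LYP-D3(BJ)/def2-SVP for 887 pairs: at B3LYP-D3(BJ)/def2-TZVP the ranking comes out the same in 827, opposite in none, too close to call in 60; the pairs counted for the class include this pair.

For one more pair from the class, take the difference as it stands at B3LYP-D3(BJ)/def2-SVP and use that value at B3LYP-D3(BJ)/def2-TZVP: eight pairs out of ten stay within 1.1 kcal/mol; of the 887 ranked pairs the ranking survives in 827; single reaction energies are shifted at least twice as much, 3.6 kcal/mol against 0.5 kcal/mol in the median; agreement between the two settings is counted; the accuracy of either level is a separate matter.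

For this pair the rule is off by 0.8 kcal/mol, a miss within the 1.1 kcal/mol that covers eight pairs in ten; at B3LYP-D3(BJ)/def2-SVP no lower member can be named, while at B3LYP-D3(BJ)/def2-TZVP the 4-chlorophenyl member lies lower.

How often such an estimate holds was counted on some computed cases of the class; for further cases it may hold less often.

B3LYP-D3(BJ)/def2-TZVP puts the reaction energies too high: on the same geometries ωB97M-V/def2-TZVP gives -54.1 kcal/mol for the 4-chlorophenyl member and -51.6 kcal/mol for the tert-butyl member.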